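What stands on the reacting atoms? In the reactant `C=[C:1]([O:6]C)/[C:2](N)=[CH:5]\N` C1 is a vinyl carbon that carries a terminal methylene group and the methoxy oxygen O6. C2, its neighbour, bears an amino group. C5, doubly bonded to C2, bears a hydrogen and the second amino group.

Which bonds must change? Both channels share one list. C1-O6 breaks and C5-O6 forms. C1-C2 rises to a double bond, and C2-C5 drops to a single bond. The product is an allene in which C5 holds the amino group and the methoxy group. The reacting atoms C1, C2, C5 and O6 make up a ring of four atoms at the saddle point.

By which name does each channel go? Channel 2 is written `C=[C:1]([O:6]C)/[C:2](N)=[CH:5]\N>>C=[C:1]=[C:2](N)[C@@H:5](N)[O:6]C`, with a stereo mark on C5 of the product `C=[C:1]=[C:2](N)[C@@H:5](N)[O:6]C`. Channel 1 gives `C=[C:1]=[C:2](N)[CH:5](N)[O:6]C`, drawn with C5 unmarked. The two channels are one and the same reaction, which gives both enantiomers, and any gap between their numbers comes only from the shapes of the structures computed, not from the hand or stereo mark drawn.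

What would one say from the structures alone? The forecaster reasoned that the reactant has no stereocentre and that the product has one. It reasoned that the two saddle points should be mirror images of one another. The two barriers were expected to come out alike, and any gap would stem only from numerical detail of the optimisations. The forecaster committed to no preference between the channels.

What does channel 2 look like at its saddle point? The calculation gives 2.12 Å for C5-O6 and 1.99 Å for C1-O6 at the transition state of channel 2. On the meaning of a share of change: bond orders are Wiberg bond orders in the IAO basis, at B3LYP-D3(BJ)/def2-SVP on the data set's geometries. By that measure C5-O6 stands at 33% of its change in bond order at the transition state of channel 2, and C1-O6 stands at 63% of its change in bond order.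

And channel 1? There the calculation gives 2.25 Å for C5-O6 and 2.16 Å for C1-O6 at the transition state of channel 1. On the shares of change, C5-O6 stands at 29% of its change in bond order, and C1-O6 stands at 70% of its change in bond order.

How high are the barriers? On the convention: what follows is electronic energy at B3LYP-D3/TZVP in the gas phase wherever nothing else is named, with each barrier counted from the reactant as the data set optimised it on its own. The energies are the RGD1 data set's own, at B3LYP-D3/TZVP; the set assigned each saddle point to its reaction with a trained classifier and reports no path followed from any of them at a DFT level; bond orders and charges are ours, at B3LYP-D3(BJ)/def2-SVP on the data set's geometries. On the two heights, the blind forecast that the two barriers would come out about the same does not hold for the structures computed: the barrier in electronic energy at B3LYP-D3/TZVP in the gas phase (above the reactant as the data set optimised it on its own) on channel 1, 73.6 kcal/mol, is higher than that on channel 2, 71.1 kcal/mol. Mirror images would have equal energies, but these two saddle points differ in shape and are not mirror images. The calculation finds that the barrier in electronic energy at B3LYP-D3/TZVP in the gas phase (above the reactant as the data set optimised it on its own) of channel 2 lies 2.5 kcal/mol below that of channel 1. On the size of that gap, the blind forecast of 0.2 kcal/mol for the gap between the two barriers in electronic energy at B3LYP-D3/TZVP in the gas phase (above the reactant as the data set optimised it on its own) came out 2.3 kcal/mol too small. By these numbers channel 2 has a lower saddle point than channel 1, of the channels that the data set holds from this reactant, but both are the same reaction, so this is not a choice between products.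

Do the two sides of the reaction differ in energy between the channels? The calculation finds that the reaction energy in electronic energy at B3LYP-D3/TZVP in the gas phase (between the molecules of the two sides, each as the data set optimised it on its own) on channel 1, 16.6 kcal/mol, and that on channel 2, 16.6 kcal/mol, are about the same.

What do the two saddle points have in common? On the two bonds to oxygen, C1-O6 is further along than C5-O6 at the transition state of channel 2, and at the transition state of channel 1, C1-O6 is further along than C5-O6. As to position, the transition state is central in both channels.

In what do they differ? For the forming bond, C5-O6 at the transition state of channel 1, 2.25 Å, is longer than that bond at the transition state of channel 2, 2.12 Å, while the share of its change in bond order that C5-O6 has made at the transition state of channel 1, 29%, and that at the transition state of channel 2, 33%, are about the same. For the breaking bond, C1-O6 at the transition state of channel 1, 2.16 Å, is longer than that bond at the transition state of channel 2, 1.99 Å, and the share of its change in bond order that C1-O6 has made at the transition state of channel 1, 70%, is larger than that at the transition state of channel 2, 63%.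

Does the C1-O6 distance at the transition state go along with the barrier?

In this pair the lower barrier in electronic energy at B3LYP-D3/TZVP in the gas phase goes with the shorter C1-O6 distance at the transition state.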